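In `O=C1CC[N+:3](=[CH2:1])[N-:7]1.Cl[C:6]#[CH:2]>>O=C1CC[N:3]2[CH2:1][CH:2]=[C:6](Cl)[N:7]12`, the bonds to make are C1-C2 and N7-C6, and no pair of atoms has to lose its bond outright.

The step drawn here, read from left to right, is a 1,3-dipolar cycloaddition of an azomethine imine to an alkyne.

What happens to the multiple bonds at the reacting atoms? C1-N3 drops to a single bond. The triple bond C2-C6 stands as a double bond on the product side.

What are the two molecules on the left? The azomethine imine `[CH2:1]=[N+:3]1CCC(=O)[N-:7]1` is neutral overall and bears two formal charges. Its ring has five atoms: a carbonyl carbon, two methylene carbons and two nitrogens. N3 carries the positive charge and holds the exocyclic methylene carbon C1 by a double bond. N7 carries the negative charge and is bonded to N3 and to the carbonyl carbon. The alkyne `[CH:2]#[C:6]Cl` has a chlorine on C6 and a hydrogen on C2.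

What stands on the right? The product `O=C1CC[N:3]2[CH2:1][CH:2]=[C:6](Cl)[N:7]12` has no formal charges. It holds two five-membered rings that share a nitrogen-nitrogen bond. The new ring runs through N3, C1, C2, C6 and N7, and C1 is now a methylene carbon.

All energies are electronic energies in the gas phase; each reaction energy is taken between the separate, relaxed molecules of the two sides; the geometries come from B3LYP-D3(BJ)/def2-SVP and stay the same at both levels. From B3LYP-D3(BJ)/def2-SVP to B3LYP-D3(BJ)/def2-TZVP this step's reaction energy goes from -62.9 kcal/mol to -54.0 kcal/mol: the reaction energy shifts by +8.9 kcal/mol. Within the class, over 448 counted steps, the median shift is +9.2 kcal/mol and eight of ten fall between +8.2 kcal/mol and +10.2 kcal/mol; among those counted, this step lies inside that span. For a further step in this class, add 9.2 kcal/mol to the value at B3LYP-D3(BJ)/def2-SVP, and the result estimates that step's reaction energy at B3LYP-D3(BJ)/def2-TZVP, give or take 1.0 kcal/mol (how far that span reaches from its median); it is the shift's spread that the margin measures: how near either level comes to the true value is another matter. For this step the rule yields -62.9 kcal/mol plus 9.2 kcal/mol, that is -53.7 kcal/mol; at B3LYP-D3(BJ)/def2-TZVP the calculation gives -54.0 kcal/mol; the two values lie 0.3 kcal/mol apart, inside the margin; if the 9.2 kcal/mol is left out, the gap comes to 8.9 kcal/mol.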